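The forecaster had the drawn structures, the list of bonds that change, and the name of the method; it had no number from the calculation. The reactant is `C=C([CH:6](N)[OH:5])[CH:7]=[O:1]` and the product is `C=C([C:6](N)=[O:5])[CH2:7][OH:1]`. In the reactant, C6 carries an amino group, the hydroxyl oxygen O5 and the hydrogen H6. The aldehyde group made of C7 and O1 hangs on the same alkene carbon as C6. Two hydrogens change places between the two drawings. C6-H6 breaks and C7-H6 forms. O5-H5 breaks and O1-H5 forms. In the drawings C7-O1 drops to a single bond and C6-O5 rises to a double bond. The six atoms C6, H6, C7, O1, H5 and O5 make up the ring of the transition state.

The forecaster reasoned that the two hydrogen shifts would help each other. It thought that H5 coming near O1 would make C7 readier to take H6, and that the loss of H6 from C6 would let O5 give up its proton more readily. The forecaster judged the product to be the more stable side, so it expected the hydrogen on carbon to sit toward the reactant side at the saddle point. The forecaster assumed that a proton shift between two oxygens is easy, so it expected O1-H5 to be close to made at the saddle point while C7-H6 would still be rather long. Weighing an advanced proton against a hydride about midstream, the forecaster concluded that the transition state would be central. The forecaster argued that the barrier should stay appreciable despite the energy released, since the hydride would have to move in a bent arrangement inside a constrained ring.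

Now the geometry of the saddle point. The calculation gives 1.66 Å for C6-H6 and 1.01 Å for O5-H5 and 1.55 Å for C7-H6 and 1.67 Å for O1-H5 at the transition state. By these lengths H6 is nearer C7 than C6, so the guess that it would sit toward the reactant side does not hold. To put a figure on how much each bond has changed, one convention is needed: by bond order is meant the Wiberg bond order in the IAO basis, by charge the IAO charge, at B3LYP-D3(BJ)/def2-SVP on the data set's geometries. For the hydrogen on carbon, C6-H6 has made 65% of its change in bond order at the transition state, and C7-H6 has made 42% of its change in bond order. For the hydrogen on oxygen, O5-H5 has made 17% of its change in bond order, and O1-H5 has made 15% of its change in bond order. Setting the two forming bonds side by side, the bond order of C7-H6 at the transition state, 0.39, is larger than that of O1-H5, 0.16. Over all four, on average the four forming and breaking bonds stand at 35% of their change in bond order at the transition state. The calculation also gives H6 with a charge of -0.08 e and H5 with a charge of 0.35 e.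

The next question is how high the saddle point stands, and for that a convention comes in: the level is B3LYP-D3/TZVP in the gas phase and the energies are given in electronic energy, unless something else is named; a barrier is counted from the reactant as the data set optimised it on its own. The energies are the RGD1 data set's own, at B3LYP-D3/TZVP; the set assigned the saddle point to this reaction with a trained classifier and reports no path followed from it at a DFT level; bond orders and charges are ours, at B3LYP-D3(BJ)/def2-SVP on the data set's geometries. The data set lists this step in the opposite direction: the side told here as the reactant is the one that it lists as the product, and the barrier told here is counted from the data set's own energies of the saddle point and of that side. The calculation gives a barrier of 55.9 kcal/mol in electronic energy at B3LYP-D3/TZVP in the gas phase (above the reactant as the data set optimised it on its own). Between the two sides it gives a reaction energy of -15.2 kcal/mol in electronic energy at B3LYP-D3/TZVP in the gas phase (between the molecules of the two sides, each as the data set optimised it on its own). For the way back it gives a 71.1 kcal/mol reverse barrier in electronic energy at B3LYP-D3/TZVP in the gas phase (above the product as the data set optimised it on its own).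

That leaves the verdicts, item by item. On the new bond to carbon: the blind forecast of 1.42 Å for C7-H6 at the transition state was 0.13 Å too short, which counts as a hit. On the new bond to oxygen: the forecast of 1.18 Å for O1-H5 was 0.49 Å too short. On the look of the transition state: the blind forecast that the transition state would be central does not hold: the saddle point is early. On the barrier: the blind forecast of 30.0 kcal/mol for the barrier in electronic energy at B3LYP-D3/TZVP in the gas phase (above the reactant as the data set optimised it on its own) was 25.9 kcal/mol too low.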